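A: On seeing `C[CH2:3][O:7]N[N:8]=[O:2]` next to `C[CH2:3][N+:8](N[O-:7])=[O:2]`, the forecaster thought of an ethyl group shifting from one end of a short chain to the other. As drawn, C3-O7 breaks and C3-N8 forms, and O7 ends up with a formal negative charge while N8 ends up with a formal positive one.

B: Which atoms lie between the two ends?

A: Only the nitrogen that carries the hydrogen. O7 is bonded to it, and so is N8. The forecaster reasoned that C3 would have to travel inside a small cyclic arrangement of C3, O7, that nitrogen and N8. It expected poor overlap of the migrating carbon with both partners at once, so the barrier should be large.

B: Did it see anything that would soften the cost?

A: The forecaster pictured some positive character on C3 and negative charge spread over the nitrogen-oxygen fragment. In the forecaster's view that polar character would keep the barrier from running away.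

B: And the geometry of the saddle point?

A: The forecaster expected the carbon to hang roughly midway between the oxygen and the nitrogen, with both distances long. It reasoned that a positively polarised carbon would bind only weakly to either partner. It also thought that the bond to oxygen in the reactant would be the shorter and stronger of the two, so the breaking distance should be slightly shorter than the forming one. With partial bonding to both sides expected to be alike, the forecaster judged the transition state to be central.

B: Then let us go through the geometry. Where does the breaking bond start?

A: The optimised structures have C3-O7 measuring 1.44 Å at the reactant end of the path and then C3-O7 measuring 2.17 Å at the transition state. On that distance, the forecast of 1.98 Å for C3-O7 was 0.19 Å too short.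

B: And the new bond?

A: The computed saddle point shows C3-N8 measuring 2.25 Å, and the bond settles as C3-N8 measuring 1.48 Å at the product end of the path. The blind forecast of 2.05 Å for C3-N8 at the transition state was 0.20 Å too short.

B: Is it a proper first-order saddle point?

A: Yes, it has a single imaginary frequency of 501i cm-1. In that mode, of the stretching of the two forming and breaking bonds in the imaginary mode, C3-O7 makes up 78%.

B: Lengths of two different kinds of bond are awkward to set side by side. How far has each bond come?

A: A convention is needed here: by bond order is meant the Wiberg bond order in the IAO basis, by charge the IAO charge, at B3LYP-D3(BJ)/def2-SVP. The calculation finds C3-O7 with a bond order of 0.35 at the transition state and C3-N8 with a bond order of 0.30. Expressed as progress, C3-O7 has covered 63% of the way to its product bond order, and C3-N8 has covered 32% of the way to its product bond order.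

B: What about the pair as a whole?

A: The two forming and breaking bonds have made 48% of their change in bond order on average. As to where the saddle point lies on the path, the blind forecast that the transition state would be central holds: the saddle point is central.

B: Does the path have any pause in it?

A: In the calculation, the path has a single stage.

B: What happens to the oxygen that is left behind?

A: The charges on it are -0.28 e on O7 at the reactant end of the path and -0.46 e on O7 at the transition state.

B: Now the energies. How are they counted?

A: One statement covers them: unless something else is named, an energy here is an electronic energy at ωB97M-V/def2-TZVP on geometries from B3LYP-D3(BJ)/def2-SVP in the gas phase, and a barrier is counted from the minimum at the reactant end of the path. The two ends of the path are separated by a reaction energy in electronic energy between the minima at the two ends of the path at ωB97M-V/def2-TZVP//B3LYP-D3(BJ)/def2-SVP in the gas phase that comes to 7.7 kcal/mol.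

B: And how high is the climb?

A: The migration has a 60.5 kcal/mol barrier in electronic energy above the minimum at the reactant end of the path at ωB97M-V/def2-TZVP//B3LYP-D3(BJ)/def2-SVP in the gas phase. The blind forecast of 48.0 kcal/mol for the barrier in electronic energy above the minimum at the reactant end of the path at ωB97M-V/def2-TZVP//B3LYP-D3(BJ)/def2-SVP in the gas phase was 12.5 kcal/mol too low.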